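`C/[N:4]=[N+:9](\C)[N-:6]c1ccc(F)cc1.C[C:1]#[CH:5]`

The bonds of this step change in a ring of five reacting atoms at the saddle point, N4, N9, N6, C5 and C1, drawn in `C/[N:4]=[N+:9](\C)[N-:6]c1ccc(F)cc1.C[C:1]#[CH:5]>>C[N:4]1[N:9](C)[N:6](c2ccc(F)cc2)[CH:5]=[C:1]1C`. As drawn, from left to right, this step is a 1,3-dipolar cycloaddition of an azimine to an alkyne. One reactant, `C/[N:4]=[N+:9](\C)[N-:6]c1ccc(F)cc1`, is an open chain of three nitrogen atoms, and all three carry a substituent. N4, at one end, bears a methyl group and is joined to N9 by a double bond. N9, the middle atom, bears another methyl group and the formal positive charge. N6, at the other end, bears the formal negative charge and a para-fluorophenyl group, with the fluorine on the ring carbon opposite the one attached to N6. The other reactant, `[CH:5]#[C:1]C`, is propyne: C1 and C5 are linked by a triple bond, C1 bears a methyl group, and C5 is the terminal carbon, bearing a hydrogen. Reading the labels across the arrow gives the connections. N4-C1 forms, joining the methyl-bearing end of the chain to the methyl-bearing carbon of the alkyne. N6-C5 forms, joining the aryl-bearing end of the chain to the terminal carbon. These are the two new bonds, and every link between atoms in the reactants remains in the product. N4-N9 drops to a single bond, and C1-C5 drops to a double bond. N9-N6 is drawn single on both sides of the arrow. The formal charges on N9 and N6 are gone in the drawn product, `C[C:1]1=[CH:5][N:6](c2ccc(F)cc2)[N:9](C)[N:4]1C`, a neutral five-membered ring. In that ring the three nitrogen atoms keep their substituents: a methyl group on N4, a methyl group on N9 and the para-fluorophenyl group on N6. C1 keeps its methyl group and C5 its hydrogen, and C1-C5 is the one double bond of the ring. The methyl groups on N4 and C1 stand on neighbouring ring atoms, and the para-fluorophenyl group on N6 stands next to the hydrogen-bearing C5. Energies are electronic, at B3LYP-D3(BJ)/def2-SVP in the gas phase, counted from the complex of the two partners; how far a bond has come means the share made of its change in Wiberg bond order between the path's two ends. 23.0 kcal/mol is the barrier, -40.1 kcal/mol the reaction energy. The saddle point has N4-C1 at 2.11 Å (bond order 0.36) and N6-C5 at 2.16 Å (bond order 0.33). On the mean the two forming bonds have come 33% of their way at the saddle point; the 158 steps of its class computed alike show a median of 30%, eight of ten between 28% and 32%: this step lies at the upper edge of that span, within a point of its end. Halved at the median of their reaction energies, -51.5 kcal/mol, these steps show a median of 29% at the saddle points of the more downhill half and of 30% in the other half: within a point of each other: in this class the two halves do not part; this step is of the less downhill half. Three classes computed alike, in the order of their median reaction energies, each with that median and with the median of how far the bonds have come at its saddle points: this step's own class, 158 steps: -51.5 kcal/mol, 30%; 165 steps of the kind a hetero-Diels-Alder reaction of a heterodiene with an alkene: -29.0 kcal/mol, 35%; 54 steps of the kind an ester pyrolysis (syn elimination of an acid from a carboxylic or carbonic ester): +9.6 kcal/mol, 53%. Within 2 points of the median of this step's class: there lie eight of ten or more of its steps, and so much a next step of the class has to allow for.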